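On the left of `N[C:9](=[O:4])[CH:2](O)[CH3:7]>>N[C:9]1([CH3:7])[O:4][CH:2]1O`, C9 bears an amino group and a double bond to O4, and its neighbour C2 bears a hydroxyl group, a hydrogen and the methyl carbon C7. On the right, C7 stands on C9, and O4 links C9 to C2 in a three-membered ring of C2, C9 and O4; the amino group stays on C9 and the hydroxyl group stays on C2. Read as bonds, C7-C9 and C2-O4 form, C2-C7 breaks, and C9-O4 drops to a single bond. In the calculation the reacting atoms form a ring of four atoms at the saddle point. That saddle point and the minima on both sides were optimised at B3LYP-D3(BJ)/def2-SVP in the gas phase, and each further level is a single point on those same geometries.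

Two questions are open. How high is the barrier to this shift of the methyl group, and what reaction energy separates the two ends of the path? And how far do these numbers differ from level to level while the structures stay fixed?

The level is B3LYP-D3(BJ)/def2-SVP in the gas phase and the energies are given in electronic energy, unless something else is named; a barrier is counted from the minimum at the reactant end of the path. For this step the optimisation level yields a barrier in electronic energy above the minimum at the reactant end of the path at B3LYP-D3(BJ)/def2-SVP in the gas phase that comes to 93.1 kcal/mol. Alongside it stands a 34.3 kcal/mol reaction energy in electronic energy between the minima at the two ends of the path at B3LYP-D3(BJ)/def2-SVP in the gas phase.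

The survey of the other levels begins here. On the same geometries the first single point yields a barrier in electronic energy above the minimum at the reactant end of the path at B3LYP/def2-SVP//B3LYP-D3(BJ)/def2-SVP in the gas phase that comes to 93.3 kcal/mol. Beside that barrier stands a 33.9 kcal/mol reaction energy in electronic energy between the minima at the two ends of the path at B3LYP/def2-SVP//B3LYP-D3(BJ)/def2-SVP in the gas phase. Set against B3LYP-D3(BJ)/def2-SVP, B3LYP/def2-SVP//B3LYP-D3(BJ)/def2-SVP moves the barrier, counted from the minimum at the reactant end of the path, by 0.2 kcal/mol, which counts as about the same, both in electronic energy in the gas phase.

The next level comes up now. On those geometries its single point gives a barrier in electronic energy above the minimum at the reactant end of the path at M06-2X/def2-TZVP//B3LYP-D3(BJ)/def2-SVP in the gas phase that comes to 92.0 kcal/mol. For the two ends of the step there is a 30.3 kcal/mol reaction energy in electronic energy between the minima at the two ends of the path at M06-2X/def2-TZVP//B3LYP-D3(BJ)/def2-SVP in the gas phase. Set against B3LYP-D3(BJ)/def2-SVP, M06-2X/def2-TZVP//B3LYP-D3(BJ)/def2-SVP lowers the barrier, counted from the minimum at the reactant end of the path, by 1.1 kcal/mol, both in electronic energy in the gas phase.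

One level remains. On those geometries the last single point comes out with a barrier in electronic energy above the minimum at the reactant end of the path at ωB97M-V/def2-TZVP//B3LYP-D3(BJ)/def2-SVP in the gas phase that comes to 91.1 kcal/mol. With it goes a 31.5 kcal/mol reaction energy in electronic energy between the minima at the two ends of the path at ωB97M-V/def2-TZVP//B3LYP-D3(BJ)/def2-SVP in the gas phase. Set against B3LYP-D3(BJ)/def2-SVP, ωB97M-V/def2-TZVP//B3LYP-D3(BJ)/def2-SVP lowers the barrier, counted from the minimum at the reactant end of the path, by 2.0 kcal/mol, both in electronic energy in the gas phase.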